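Student: How high is the barrier of this step, and where does that number count from?

Tutor: Begin with the structures. In `COc1cccc[n:9]1` a methoxy group sits on the ring carbon next to the nitrogen N9. In `CCC[CH2:8][Br:4]` the methylene carbon C8 carries Br4 on one side and a propyl chain on the other. The step as drawn is `COc1cccc[n:9]1.CCC[CH2:8][Br:4]>>CCC[CH2:8][n+:9]1ccccc1OC.[Br-:4]`. So N9-C8 forms and C8-Br4 breaks, in the same step, and two neutral molecules become a cation and a bromide anion.

As drawn, from left to right, this step is a Menshutkin-type alkylation of an azine at nitrogen by an alkyl halide.

Now reason forward from those structures, with no number in hand. One would expect the lone pair on N9 to attack C8 from the side opposite Br4. C8 should be an ordinary primary carbon. The forecaster reasoned that the unusual part would be the nucleophile. It argued that inductive withdrawal by the neighbouring oxygen would make the lone pair less available. It also reasoned that the methoxy group would get in the way of the incoming butyl chain. Both effects were expected to push the barrier above that of a plain pyridine. The forecaster also expected a reaction that would still be downhill in electronic energy. It reasoned that separating the ions and the closeness of the methoxy group to the butyl chain would eat into the energy gained from solvating the charges.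

Your question needs one convention before any figure can answer it: unless something else is named, an energy here is an electronic energy at ωB97M-V/def2-TZVP on geometries from B3LYP-D3(BJ)/ma-def2-SVP (with p functions on hydrogen) in a conductor-like polarizable continuum model of acetonitrile, and a barrier is counted from the separated molecules; the geometries were optimised in that medium too. Counted that way, this saddle point stands at a barrier of 17.5 kcal/mol in electronic energy above the separated molecules at ωB97M-V/def2-TZVP//B3LYP-D3(BJ)/ma-def2-SVP (with p functions on hydrogen) in a conductor-like polarizable continuum model of acetonitrile. On the height of the climb: the blind forecast of 26.0 kcal/mol for the barrier in electronic energy above the separated molecules at ωB97M-V/def2-TZVP//B3LYP-D3(BJ)/ma-def2-SVP (with p functions on hydrogen) in a conductor-like polarizable continuum model of acetonitrile was 8.5 kcal/mol too high.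

That figure is correct, and so are others for the same saddle point. Take the starting point of the count. The two partners can meet in a complex before they react, and the count can begin there. From that zero the calculation arrives at a barrier of 21.1 kcal/mol in electronic energy above the complex of the two partners at ωB97M-V/def2-TZVP//B3LYP-D3(BJ)/ma-def2-SVP (with p functions on hydrogen) in a conductor-like polarizable continuum model of acetonitrile. The two zeros can also be compared at the level of the geometries. Counted from the complex of the two partners the barrier in electronic energy at B3LYP-D3(BJ)/ma-def2-SVP (with p functions on hydrogen) in a conductor-like polarizable continuum model of acetonitrile is 4.5 kcal/mol higher than counted from the separated molecules. One caution: in a basis of this size each partner borrows the other's basis functions once the two are close, which lowers the complex and the transition state by a few kcal/mol against the separated molecules (basis-set superposition).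

Now keep every geometry as it stands and change only the method and the basis set. On the geometries optimised at B3LYP-D3(BJ)/ma-def2-SVP (with p functions on hydrogen), the saddle point's and those of the minima on both sides, the barrier in electronic energy above the separated molecules in a conductor-like polarizable continuum model of acetonitrile comes to 12.1 kcal/mol at B3LYP-D3(BJ)/ma-def2-SVP (with p functions on hydrogen), 13.2 kcal/mol at B3LYP-D3(BJ)/def2-TZVP, 16.4 kcal/mol at PBE0-D3(BJ)/def2-TZVP, 18.0 kcal/mol at ωB97X-D/def2-TZVP and 17.5 kcal/mol at ωB97M-V/def2-TZVP.

Last, look at where the step leads. The separated products lie at a reaction energy of -15.6 kcal/mol in electronic energy between the separate, relaxed molecules of the two sides at ωB97M-V/def2-TZVP//B3LYP-D3(BJ)/ma-def2-SVP (with p functions on hydrogen) in a conductor-like polarizable continuum model of acetonitrile. The path itself ends with a reaction energy of -16.4 kcal/mol in electronic energy between the minima at the two ends of the path at ωB97M-V/def2-TZVP//B3LYP-D3(BJ)/ma-def2-SVP (with p functions on hydrogen) in a conductor-like polarizable continuum model of acetonitrile. The same path also shows a reaction energy of -19.9 kcal/mol in electronic energy between the minima at the two ends of the path at B3LYP-D3(BJ)/ma-def2-SVP (with p functions on hydrogen) in a conductor-like polarizable continuum model of acetonitrile. The blind forecast of -6.0 kcal/mol for the reaction energy in electronic energy between the separate, relaxed molecules of the two sides at ωB97M-V/def2-TZVP//B3LYP-D3(BJ)/ma-def2-SVP (with p functions on hydrogen) in a conductor-like polarizable continuum model of acetonitrile was 9.6 kcal/mol too high.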